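The reactant `CC(=O)OC[C:2]1([C:5](=O)[N:8]=[N+:3]=[N-:1])CC1` contains a three-membered carbon ring. One ring carbon, C2, is quaternary: it bears a methylene group that leads to an acetate ester, and it bears the carbonyl carbon C5. C5 in turn carries its oxygen and the azide chain, in which N8 is joined to N3 and N3 to the terminal N1. As drawn, N3 holds a formal positive charge and N1 a formal negative one. The reacting atoms all lie in the acyl azide group and at the ring carbon that holds it, and no bond of the ester group appears among those that change.

The reaction as drawn is `CC(=O)OC[C:2]1([C:5](=O)[N:8]=[N+:3]=[N-:1])CC1>>CC(=O)OC[C:2]1([N:8]=[C:5]=O)CC1.[N:3]#[N:1]`. As drawn, from left to right, this step is a Curtius rearrangement. Comparing the two sides, C2 exchanges its bond to C5 for a bond to N8: C2-N8 forms and C2-C5 breaks. N8-N3 breaks as well, which releases N3 and N1 as a separate molecule of dinitrogen, `[N:3]#[N:1]`. C5-N8 rises to a double bond, and N3-N1 rises to a triple bond. The organic product, `CC(=O)OC[C:2]1([N:8]=[C:5]=O)CC1`, keeps the ring and the ester group and carries an isocyanate group on C2, with N8 between C2 and C5.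

One bond forms and two break, and each of these three touches C2 or N8. Where along the path does the transition state lie, and how high is it? Does the breaking of N8-N3 run with the two changes at C2, or do the bonds change one after the other? How many stages does the path have?

Unless something else is named, an energy here is an electronic energy at B3LYP-D3(BJ)/def2-SVP in the gas phase, and a barrier is counted from the minimum at the reactant end of the path. Bond orders are Wiberg bond orders in the IAO basis. The transition state lies at 24% of the stretch of the path in which the bonds change, and judged by how far the bond changes have come, the transition state is early. The three bonds to read at this saddle point are the new contact between C2 and N8, the bond from C2 to C5, and the link from N8 to N3. At 24% of the stretch of the path in which the bonds change the electronic energy at B3LYP-D3(BJ)/def2-SVP in the gas phase is 38.7 kcal/mol above the minimum at the reactant end of the path, with C2-N8 at 2.15 Å (bond order 0.17), C2-C5 at 1.57 Å (0.78), N8-N3 at 1.77 Å (0.51). The climb to this point comes out as a 38.7 kcal/mol barrier in electronic energy above the minimum at the reactant end of the path at B3LYP-D3(BJ)/def2-SVP in the gas phase. Beside it stands a 31.2 kcal/mol barrier in electronic energy above the minimum at the reactant end of the path at ωB97M-V/def2-TZVP//B3LYP-D3(BJ)/def2-SVP in the gas phase.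

How do the bonds compare at this point? At the transition state, C2-N8 is less advanced than N8-N3, and at the transition state, N8-N3 is further along than C2-C5. As for the sequence, along the path N8-N3 changes before C2-N8, and along the path N8-N3 changes before C2-C5. The two bonds at C2 form the remaining pair: along the path C2-C5 and C2-N8 change together. N8-N3 reaches half of its change at 17% of the stretch of the path in which the bonds change. C2-C5 reaches half of its change at 46% of that stretch, and C2-N8 reaches half of its change at 48% of that stretch. For the number of stages, the path has a single stage.

The next place to look is the close of the stretch, at the same three bonds. At 97% of the stretch of the path in which the bonds change the electronic energy at B3LYP-D3(BJ)/def2-SVP in the gas phase is 27.1 kcal/mol below the minimum at the reactant end of the path, with C2-N8 at 1.49 Å (bond order 0.89), C2-C5 at 2.09 Å (0.06), N8-N3 at 2.69 Å (0.01). The point at 97% of that stretch is not the path's end: its energy stands 18.6 kcal/mol above the minimum at the product end of the path. The step has a reaction energy in electronic energy between the minima at the two ends of the path at B3LYP-D3(BJ)/def2-SVP in the gas phase that comes to -45.7 kcal/mol. B3LYP-D3(BJ)/def2-SVP puts this step's reaction energy too high: on the same geometries ωB97M-V/def2-TZVP gives -53.3 kcal/mol.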